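`C[N+:3](C(O)O)([O-:1])[CH3:4]`

Question: what does replacing the dihydroxymethyl group on N3 by a cis iminomethyl group do to the barrier of the methyl shift from nitrogen to oxygen in an amine oxide?

Read the structures as drawn. In `C[N+:3](C(O)O)([O-:1])[CH3:4]` the nitrogen N3 carries four substituents: the oxide oxygen O1, the migrating methyl carbon C4, a second methyl group and a saturated carbon with two hydroxyl groups. In `[H]/N=C\[N+:3](C)([O-:1])[CH3:4]` that saturated carbon is replaced by a carbon doubly bonded to a nitrogen that bears one hydrogen. Everything else is unchanged. In both members C4-N3 breaks and C4-O1 forms, giving `[CH3:4][O:1][N:3](C)C(O)O` and `[H]/N=C\[N:3](C)[O:1][CH3:4]`. The varied group sits directly on N3, the atom that gives up a bond, and next to O1.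

The forecaster reasoned that N3 regains a free electron pair as the methyl group departs. It reasoned that the imine could take up this pair by conjugation, and that this help would be absent in the reactant with its quaternary nitrogen. The transition state of the iminomethyl member should then be stabilised relative to its reactant. For the dihydroxymethyl member the forecaster expected the two hydroxyl groups to hold on to the charged oxide oxygen in the reactant, and expected this contact to fade as O1 gives up its negative charge. That would stabilise the reactant preferentially. The forecaster concluded that both effects would point one way, with a moderate gap.

A word on conventions: barriers are counted from the minimum at the reactant end of the path; unless something else is named they are given in electronic energy, in the gas phase, at ωB97M-V/def2-TZVP//B3LYP-D3(BJ)/def2-SVP. As to which member it is, the blind forecast that the iminomethyl (cis) member would have the lower barrier holds: the barrier in electronic energy above the minimum at the reactant end of the path at ωB97M-V/def2-TZVP//B3LYP-D3(BJ)/def2-SVP in the gas phase for the dihydroxymethyl member, 60.5 kcal/mol, is higher than that for the iminomethyl (cis) member, 56.7 kcal/mol. The blind forecast of 4.0 kcal/mol for the gap by which the iminomethyl (cis) member would lie below the other, both barriers taken in electronic energy above the minimum at the reactant end of the path at ωB97M-V/def2-TZVP//B3LYP-D3(BJ)/def2-SVP in the gas phase, came out 0.2 kcal/mol too large, which counts as a hit. Stated from one member to the other, the barrier in electronic energy above the minimum at the reactant end of the path at ωB97M-V/def2-TZVP//B3LYP-D3(BJ)/def2-SVP in the gas phase of the iminomethyl (cis) member lies 3.8 kcal/mol below that of the dihydroxymethyl member.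

Now the two transition states. The group stands on N3. The bond to ask about at this point is the one to the migrating carbon: C4-N3 at the transition state of the iminomethyl (cis) member, 1.80 Å, is longer than that bond at the transition state of the dihydroxymethyl member, 1.75 Å. For the other bond of that carbon, C4-O1 at the transition state of the iminomethyl (cis) member, 1.90 Å, is longer than that bond at the transition state of the dihydroxymethyl member, 1.86 Å. Along the path, the transition state of the dihydroxymethyl member is early, while the transition state of the iminomethyl (cis) member is central.

For the charges, by bond order is meant the Wiberg bond order in the IAO basis, by charge the IAO charge, at B3LYP-D3(BJ)/def2-SVP. At the nitrogen that bears the varied group, the charge on N3 at the transition state of the iminomethyl (cis) member, 0.06 e, is more positive than that at the transition state of the dihydroxymethyl member, 0.03 e. On the remaining reacting atoms, the two members are about the same in the charge on C4 and the charge on O1, all at the transition state. Concerning where the step ends, the reaction energy in electronic energy between the minima at the two ends of the path at ωB97M-V/def2-TZVP//B3LYP-D3(BJ)/def2-SVP in the gas phase for the dihydroxymethyl member, -15.4 kcal/mol, and that for the iminomethyl (cis) member, -15.8 kcal/mol, are about the same.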